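`C[C:8]1(C)[CH:10]([C-:9]=[NH2+:4])[CH:6]1N`

C8-C10 is one edge of the three-membered ring in the starting molecule, and it is a bond that the opening step breaks. Structure for my own reference: `CC1(C)C(N)C1[C-]=[NH2+]`, with labels `C[C:8]1(C)[CH:10]([C-:9]=[NH2+:4])[CH:6]1[NH2:5]`. Reading it off: the ring atoms are C8, C10 and C6. C8 carries the two methyl groups. C6 carries an amino group whose nitrogen is N5, and H5 is one of the hydrogens on N5. C10 carries the side arm. That arm is C9, drawn with a negative formal charge, double-bonded to N4, which is drawn as a positively charged nitrogen with two hydrogens. The two formal charges sit on neighbouring atoms, so the molecule as a whole is neutral.

In step 1 C8-C10 and C6-C10 break. Both bonds meet at C10. In the products C10 is bonded to C9 and to its own hydrogen and to nothing else, while C8 and C6 sit in one molecule, bonded to each other. The product side is two molecules, `CC(C)=CN` and `C#CN`, with labels `C[C:8](C)=[CH:6][NH2:5]` and `[C:9]([NH2:4])#[CH:10]`. In the former the ring is gone and C8-C6 rises to a double bond, with the methyl groups on C8 and the amino group on C6. In the latter N4-C9 drops to a single bond, the formal charges are gone, and the carbon-carbon link from C9 to C10 is drawn triple.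

How high is the saddle point between these two sides? Conventions come before any number.

A barrier counts from the side before its step, each molecule optimised on its own; all energies are electronic energies, without zero-point or thermal corrections, at B3LYP-D3/TZVP in the gas phase. The RGD1 data set reports no path followed from any of these saddle points at a DFT level: it tied each to its reaction by a trained classifier; the energies, at B3LYP-D3/TZVP, are the set's; the bond orders and charges, at B3LYP-D3(BJ)/def2-SVP on its geometries, are ours.

With that fixed, the calculation finds a barrier of 25.1 kcal/mol for step 1. Next to it stands a reaction energy of 0.1 kcal/mol for step 1.

How far has each of the two ring bonds come at the saddle point? On terms: by bond order is meant the Wiberg bond order in the IAO basis, by charge the IAO charge, at B3LYP-D3(BJ)/def2-SVP on the data set's geometries. The geometry has C8-C10 at 1.87 Å and C6-C10 at 2.38 Å at the saddle point of step 1. For the two breaking bonds I note a C8-C10 bond order of 0.51 and a C6-C10 bond order of 0.15. The bonds that change only in order show a C8-C6 bond order of 1.34, a C9-C10 bond order of 2.06 and an N4-C9 bond order of 1.31. Shape note: three of the five named atoms form a ring in this transition state, and a changing bond lies outside it.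

Standing at the two fragments, which exit costs what? From the products of step 1 the way back is lower than the way on: 25.0 kcal/mol back over step 1's saddle point, 26.0 kcal/mol on over step 2's.

Labels run through the whole chain; which of several like atoms carries a label into the next step is our convention and no finding.

Now the second step, with the two molecules as its reactant side. In step 2 H5-C10 and C8-C9 form and N5-H5 breaks. Reading the partners: C8 is the alkene carbon with the two methyl groups, and C9 is the alkyne carbon that bears the amino group of N4. H5 sits on N5 in the reactant and on C10 in the product. The product is one molecule, `[H]/N=C/C(C)(C)C(=C)N`, with labels `[H]/[N:5]=[CH:6]/[C:8](C)(C)[C:9]([NH2:4])=[CH2:10]`. In it C8 has four carbon neighbours: the two methyl groups, C6 and C9. N5-C6 rises to a double bond, and N5 has one hydrogen in the drawing. C8-C6 drops to a single bond. The link from C9 to C10 is drawn double, and C10 is a methylene end that bears the former H5. N4 is an amino group on C9. No ring is left in this molecule.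

At the saddle point the reacting atoms form a ring of six atoms: N5, H5, C10, C9, C8 and C6. For this step the computed result is a barrier of 26.0 kcal/mol for step 2. It comes with a reaction energy of -38.4 kcal/mol for step 2, and the way back from the product faces a reverse barrier of 64.4 kcal/mol for step 2.

Where does H5 sit between N5 and C10, and how close are C8 and C9? The optimised saddle point has H5-C10 at 1.34 Å and C8-C9 at 2.48 Å and N5-H5 at 1.31 Å at the saddle point of step 2. For the bonds that form or break, the bond orders are an H5-C10 bond order of 0.47, an N5-H5 bond order of 0.44 and a C8-C9 bond order of 0.25. Around the rest of the ring I find an N5-C6 bond order of 1.39, a C8-C6 bond order of 1.48 and a C9-C10 bond order of 2.21.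

From the first structure to the last, by the labels: H5-C10 and C8-C9 are there at the end and were not at the start; C8-C10, C6-C10 and N5-H5 were there at the start and are not at the end.

That is every side drawn; what remains is this road as a whole.

We have joined these steps, which the data set holds as separate entries: one entry's product side is the next entry's reactant side, and its energies in the two entries agree within 0.05 kcal/mol. The numbers do not say that a molecule would take this road.

How a height is built, shown on the second step: the products of step 1 lie 0.1 kcal/mol above the starting molecule; step 2's barrier is 26.0 kcal/mol; so its saddle point lies 26.1 kcal/mol above the starting molecule. The highest point of this chain is the saddle point of step 2, 26.1 kcal/mol above the starting molecule. Is there some other saddle point between these sides that this chain of steps leaves out? Open; nothing I have speaks to it. On which step to single out: the largest barrier is step 2's, 26.0 kcal/mol; the largest rise, 26.1 kcal/mol, runs from the starting molecule to step 2's saddle point; both end at that saddle point: judged by electronic energy, no step of this chain is called the slowest. This chain ends 38.3 kcal/mol below the starting molecule.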